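The forecaster reasoned that this step moves a formyl group from nitrogen to carbon while the nitrogen is used to close a three-membered ring. It reasoned that what the reactant gives up is stabilising, namely the amide bonding of the nitrogen to the carbonyl carbon and a trisubstituted double bond. It thought that what comes back is a small ring and an ordinary carbon-carbon bond to an aldehyde carbon. The product was therefore expected to lie above the reactant, and the transition state was expected to be late for that reason. The forecaster pictured a tight cage at the saddle point, with the formyl carbon bridging the nitrogen and the alkene carbon. It judged that such an arrangement would be costly, and it guessed the barrier on those grounds. For the new carbon-carbon bond the forecaster assumed the kind of distance that it held to be usual for bond making at an acyl carbon. For the new nitrogen-carbon bond it expected a somewhat tighter contact, since it thought that the ring closure would have gone a good distance.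

Now the structures themselves. The reactant is `C/[CH:7]=[C:6](\C)C[NH:9][CH:2]=O` and the product is `C[CH:7]([CH:2]=O)[C:6]1(C)C[NH:9]1`. In the reactant N9 carries the formyl carbon C2 and is tied through a methylene group to C6, one carbon of the double bond; C6 and C7 each bear a methyl group. Set beside the product, three bonds differ. C2-C7 forms. N9-C6 forms, so N9, C6 and the methylene carbon make up a ring of three atoms. N9-C2 breaks. The C6-C7 bond drops to a single bond. The four reacting atoms C2, N9, C6 and C7 form a ring of four atoms at the transition state.

What does the saddle point look like? The calculation gives C2-C7 at 1.76 Å and N9-C6 at 1.84 Å and N9-C2 at 1.59 Å at the transition state. The forecaster's guess that N9-C6 would be a tighter contact than C2-C7 does not hold. For the next numbers a definition is needed: by bond order is meant the Wiberg bond order in the IAO basis, by charge the IAO charge, at B3LYP-D3(BJ)/def2-SVP on the data set's geometries. On the two new bonds, the bond order of C2-C7 at the transition state, 0.65, is larger than that of N9-C6, 0.49. The amide bond keeps a bond order of 0.75 for N9-C2 at the transition state, and the former double bond shows a bond order of 1.16 for C6-C7. On how far each bond has come: C2-C7 has made 67% of its change in bond order, and N9-C6 has made 50% of its change in bond order. For the bond that is given up, N9-C2 has made 40% of its change in bond order. Over the set, the three forming and breaking bonds have made 52% of their change in bond order on average. The calculation also gives a synchronicity of 0.86 at the transition state. The charges across the four-atom ring are 0.27 e on C2 at the transition state, -0.33 e on N9 and 0.17 e on C6. The fourth atom carries -0.20 e on C7.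

How high does all this sit? A word on the convention: what follows is electronic energy at B3LYP-D3/TZVP in the gas phase wherever nothing else is named, with each barrier counted from the reactant as the data set optimised it on its own. The energies are the RGD1 data set's own, at B3LYP-D3/TZVP; the set assigned the saddle point to this reaction with a trained classifier and reports no path followed from it at a DFT level; bond orders and charges are ours, at B3LYP-D3(BJ)/def2-SVP on the data set's geometries. The calculation gives a 73.2 kcal/mol barrier in electronic energy at B3LYP-D3/TZVP in the gas phase (above the reactant as the data set optimised it on its own). Between the two sides it gives a reaction energy of 30.8 kcal/mol in electronic energy at B3LYP-D3/TZVP in the gas phase (between the molecules of the two sides, each as the data set optimised it on its own). For the way back it gives a reverse barrier of 42.4 kcal/mol in electronic energy at B3LYP-D3/TZVP in the gas phase (above the product as the data set optimised it on its own).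

That leaves the four items one by one. On the height of the climb, the blind forecast of 58.0 kcal/mol for the barrier in electronic energy at B3LYP-D3/TZVP in the gas phase (above the reactant as the data set optimised it on its own) came out 15.2 kcal/mol too low. On the character of the saddle point, the blind forecast that the transition state would be late does not hold: the saddle point is central. On the new carbon-carbon bond, the blind forecast of 2.05 Å for C2-C7 at the transition state came out 0.29 Å too long. On the ring-closing bond, the forecast of 1.95 Å for N9-C6 came out 0.11 Å too long, which counts as a hit.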